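`c1[n:5][c:4](-[n:6]2[c:2](c(c(OCC)[n:3]2)Cc2ccccc2)[CH3:7])[c:8](cc1Br)[F:1]`

Start with what flanks the bond you asked about, N6-C4, which ties the pyrazole ring to the pyridine ring in `c1[n:5][c:4](-[n:6]2[c:2](c(c(OCC)[n:3]2)Cc2ccccc2)[CH3:7])[c:8](cc1Br)[F:1]`. Around N6-C4, N3 is bare, C2 bears a methyl group, N5 is bare and C8 bears a fluorine. Farther out, the pyrazole carries a benzyl group beside C2 and an ethoxy group beside N3, and the pyridine carries bromine opposite C4. Now hold the pyridine still in your mind and let the pyrazole turn about N6-C4. The step is a biaryl-type turn through the plane. Going through the plane brings C2 past N5 and N3 past C8. A neural network potential named OrbMol v2 provided both geometries and energies. A forecast came first, from the drawing alone, and the numbers came after it.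

The forecaster looked at the flat form being crossed and saw the methyl on C2 set against the lone pair of N5, with N3 set against F1. This seemed the better of the flat pairings, as it avoided both methyl against fluorine and lone pair against lone pair. It still looked uncomfortable to the forecaster, with the methyl pressed into N5 for only weak hydrogen contact and the lone pair of N3 repelling the electron-rich fluorine. Conjugation across the bond seemed to favour flatness only modestly, since a pyrazole nitrogen donates weakly to a pyridine ring, so the forecaster concluded that the rings sat clearly twisted at the minimum. The barrier was judged small, as the flat form regained some conjugation that offset much of the strain. The ethoxy and benzyl groups seemed too remote to matter, and bromine seemed only a mild electronic influence.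

Here is what came back. The potential was built to copy ωB97M-V in def2-TZVPD. Begin with the shape. The angle between the two ring planes is about 40° at the outset, 1° at the top and about 35° at the finish. The guess for the twist at the start, 48°, lay about 8° too wide. Now stand at the top and read the contacts. At the top the dihedral angle C2-N6-C4-C8 comes to -179°. Where C2 passes N5, H7···N5 closes to 2.63 Å at the top, and where N3 passes C8, N3···F1 closes to 2.61 Å at the top. Check the hinge next. N6-C4 keeps the value 1.40 Å from start to end, and the angle N3-N6-C4 is 119° at all three points. Then comes the energy. The measure is gas-phase electronic energy, from the starting minimum. The answer to your question is a barrier of 1.6 kcal/mol. The barrier is that of a single initial conformer. Compare the ends as well: the end minus the start comes to 0.2 kcal/mol, and the two count as level. As for the forecast, the guess of 3.0 kcal/mol for the barrier turned out 1.4 kcal/mol too high. One last note for your notebook. Only this passage was computed, not the one that brings C2 past C8.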